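The bonds that have to be broken in `COC(=O)C[n:5]1[n:6][c:9](C)[o:7][c:1]1=O>>COC(=O)C[N-:5][N+:6]#[C:9]C.O=[C:1]=[O:7]` are C9-O7 and N5-C1; the bonds to be made are multiple bonds between atoms already joined, C9-N6 and C1-O7. As drawn, from left to right, this step is a loss of carbon dioxide from a 1,3,4-oxadiazol-2(3H)-one to a nitrile imine. The reactant is a neutral molecule built on a five-membered ring of N5, N6, C9, O7 and C1. N5 is bonded to N6 and C1 within the ring, and it also carries a methylene group joined to the methyl ester group. N6 has no substituent; written with localised bonds, the ring has a double bond between N6 and C9. C9 carries a methyl group and is bonded to the ring oxygen O7. O7 links C9 to C1, and C1 is the carbonyl carbon of the ring, bonded to N5, to O7 and to an oxygen outside the ring. The ester group stands outside the reacting atoms, and none of its bonds changes in this step. With C9-O7 and N5-C1 broken, the ring is cut in two places, and its atoms are divided between two products: N5, N6 and C9 in one, O7 and C1 in the other. One product is carbon dioxide, in which C1 bears two double bonds to oxygen, one of them to O7. The other is a neutral open chain in which C9 bears the methyl group and a triple bond to N6, N6 bears a formal positive charge, and N5 bears a formal negative charge and the methylene group. Electronic energies in the gas phase, barriers from the reactant at its lowest located minimum; both levels on geometries from B3LYP-D3(BJ)/def2-SVP. This step's barrier is 53.3 kcal/mol at B3LYP-D3(BJ)/def2-SVP and 57.8 kcal/mol at ωB97M-V/def2-TZVP: it moves by +4.5 kcal/mol. The 54 steps of its class computed alike show +5.6 kcal/mol in the median for that change, eight of ten between +5.1 kcal/mol and +6.7 kcal/mol: this step lies under the lower end of that span. What to allow for on a next step of this class computed alike: 1.1 kcal/mol around the barrier at B3LYP-D3(BJ)/def2-SVP with the class's median added, as in eight of ten or more of these steps. This step's own sum, 58.9 kcal/mol, misses its barrier at ωB97M-V/def2-TZVP by 1.1 kcal/mol: within the allowance; that allowance is the span's longer side: a step can lie beyond the nearer end of the span and within the allowance; with nothing added the two barriers lie 4.5 kcal/mol apart; this step is itself among the 54 steps counted.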